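`N#CC[N:1]=[N+:3]=[N-:8].C/[CH:4]=[CH:5]/C`

Question: how far along its path does the saddle point of this step lie, and where does that place the step among others of its class? The methylene carbon on N1 carries the cyano group, and C4 and C5 each carry one methyl group and one hydrogen, as the reaction shows: `N#CC[N:1]=[N+:3]=[N-:8].C/[CH:4]=[CH:5]/C>>C[C@H:4]1[N:1](CC#N)[N:3]=[N:8][C@@H:5]1C`. As drawn, from left to right, this step is a 1,3-dipolar cycloaddition of an azide to an alkene.

The azide `N#CC[N:1]=[N+:3]=[N-:8]` is a chain of three nitrogens: N1, N3 and N8. N1 is the end that bears the substituent, N3 is the central atom with a formal positive charge, and N8 is the bare terminal atom with a formal negative charge. N3 and N8 carry no group at all. The methylene carbon stands between N1 and the cyano group, so the cyano group sits one atom away from N1. The alkene `C/[CH:4]=[CH:5]/C` has C4 and C5 joined by a double bond, with its two methyl groups drawn trans across it. The methyl groups sit directly on the reacting carbons. C4 and C5 bear the same groups, so joining N1 to C5 and N8 to C4 gives the same connectivity.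

Two bonds form in this step: N1-C4 and N8-C5. N1-C4 joins the substituted end of the azide to one alkene carbon, and N8-C5 joins the bare end to the other. The N1-N3 bond drops to a single bond, and the C4-C5 bond drops to a single bond. N3 and N8 are joined by a double bond in the azide as drawn and in the product as drawn. No atom is lost: the product `C[C@@H:4]1[C@@H:5](C)[N:8]=[N:3][N:1]1CC#N` holds every atom of both reactants. Its ring runs through N1, N3, N8, C5 and C4. N1 is bonded there to N3, C4 and the methylene carbon, and the drawn product carries no formal charge on any atom. C4 and C5 each still hold one methyl group and one hydrogen, and both are drawn as stereocentres. At the saddle point, the reacting atoms form a ring of five atoms.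

How far a bond has come means the share that it has made of its change in Wiberg bond order between the path's two ends; energies are electronic, at B3LYP-D3(BJ)/def2-SVP, in the gas phase, counted from the complex of the two partners. The barrier comes to 17.7 kcal/mol, the reaction energy to -25.7 kcal/mol. At the saddle point N1-C4 measures 2.22 Å (bond order 0.28) and N8-C5 measures 2.13 Å (bond order 0.36). The 434 steps of its class, computed alike, have a median of 35% for how far the two forming bonds have come at the saddle point, and eight of ten lie between 26% and 39%; here it is 33% on the mean: this step lies inside that span. Of these steps the half with a reaction energy of -21.0 kcal/mol or under has its saddle points at a median of 34%, the other half at 37%: in this class the bonds have come less far at the saddle points of the more downhill steps; this step is of the more downhill half. Its class beside two others computed alike, in the order of their median reaction energies; each gives that median and the median of how far the bonds have come at the saddle points: a 1,3-dipolar cycloaddition of a nitrile oxide to an alkene, 1,461 steps: -34.6 kcal/mol, 26%; this step's class, 434 steps: -21.0 kcal/mol, 35%; a Diels-Alder reaction of an azine with an alkene, 210 steps: -7.0 kcal/mol, 42%. In this step's class the bonds have come within 9 points of the class's median in eight of ten or more of the steps: so much to allow for on a next step of the class; less far the more downhill that next step is. At the more reliable ωB97M-V/def2-TZVP the median reaction energy for the 1,3-dipolar cycloaddition of a nitrile oxide to an alkene would be about -45 kcal/mol in place of -34.6 kcal/mol. At ωB97M-V/def2-TZVP the median reaction energy for the Diels-Alder reaction of an azine with an alkene would be about -13 kcal/mol in place of -7.0 kcal/mol.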